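`C/[N:4]=[CH:3]/[CH:1]=[CH:5]\[O:7][C:2](=O)c1ccncc1`

What exactly changes between the two sides of this step?

Start at the atoms that react. C2 is the carbonyl carbon of an acyl group, and that acyl group carries a pyridine ring. On the reactant side C2 is bonded to O7, and that end of the molecule is an enol ester. N4, at the other end of the chain, is an imine nitrogen bearing a methyl group. Between N4 and O7 stand C3, C1 and C5, with one double bond from N4 to C3 and another from C1 to C5.

The step as drawn is `C/[N:4]=[CH:3]/[CH:1]=[CH:5]\[O:7][C:2](=O)c1ccncc1>>C[N:4](/[CH:3]=[CH:1]\[CH:5]=[O:7])[C:2](=O)c1ccncc1`.

As drawn, from left to right, this step is a 1,5-shift of an acyl group from oxygen to nitrogen.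

On the product side N4-C2 is the new bond, and O7-C2 is gone. The acyl group stands on N4, and N4 is now an amide nitrogen. O7 carries no acyl group any more: it is the carbonyl oxygen of an aldehyde, with C5 as the aldehyde carbon. Along the chain the double bonds stand elsewhere in the drawing. N4-C3 drops to a single bond, C3-C1 rises to a double bond, C1-C5 drops to a single bond, and C5-O7 rises to a double bond. The product is one molecule again, an amide whose nitrogen bears a chain that ends in the aldehyde.

Everything here is at B3LYP-D3(BJ)/def2-SVP in the gas phase, the geometries and harmonic frequencies too; for both reaction energies the reactant side's energy is taken off the product side's: a difference between the reactant and the product, each at its lowest located minimum; in this class one molecule becomes another; each species counts as an ideal gas at 1 atm, 298.15 K. This step's reaction energy is -6.5 kcal/mol in electronic energy and -5.2 kcal/mol in free energy: a correction of +1.3 kcal/mol. The entropy term alone comes to +0.7 kcal/mol: as many molecules leave as entered, and what changes is mostly vibration; the rest of the correction, +0.6 kcal/mol, is zero-point energy and thermal enthalpy. Across all classes, over 14,077 computed steps in which one molecule becomes another (none larger than 26 non-hydrogen atoms), the corrections have their median at 0.0 kcal/mol; -1.7 kcal/mol to +2.8 kcal/mol holds four in five; so a step of no known class is estimated by its electronic reaction energy unchanged, with 2.8 kcal/mol as the margin. The 156 steps counted for this class have their median correction at +1.4 kcal/mol, and four in five of the corrections lie between +0.5 kcal/mol and +2.4 kcal/mol; this step lies inside that range. The reaction energy in free energy of a further step of this class is estimated by its electronic reaction energy plus 1.4 kcal/mol, the margin being 1.0 kcal/mol, that range's farthest reach from its median; a margin here is on the correction alone, not on the reaction energy's own accuracy. This step by the coarser rule: -6.5 kcal/mol unchanged, against -5.2 kcal/mol from the calculation, a gap of 1.3 kcal/mol, inside that rule's margin of 2.8 kcal/mol. By the class's rule the estimate is -6.5 kcal/mol plus 1.4 kcal/mol, or -5.1 kcal/mol: a gap of 0.1 kcal/mol to the computed -5.2 kcal/mol, inside that rule's margin of 1.0 kcal/mol; on this step the class's rule is the closer of the two.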